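How high is the barrier for the radical carbon on this aromatic ring to bond to the allyl group beside it?

Here is the step as drawn: `O(C[CH:9]=[CH2:2])c1[c:1]c(c([C@H]2[C@@H]([C@H]([C@H](O)[C@H](O2)CO)O)O)c(O)c1C(=O)CCc1ccc(OCC)cc1)O>>C1Oc2[c:1](c(c([C@H]3[C@@H]([C@H]([C@H](O)[C@H](O3)CO)O)O)c(O)c2C(=O)CCc2ccc(OCC)cc2)O)[C@@H:9]1[CH2:2]`. The change drawn is a closure of a five-membered ring by an aryl radical onto an allyl group.

Start with the structures. C1 is the ring carbon with the open valence, and it carries no hydrogen. One of its ring neighbours bears a hydroxyl group. The other bears the oxygen of the allyl ether. That oxygen is joined to a methylene group, then to C9, and C9 is doubly bonded to the terminal carbon C2. The ketone chain and the sugar ring stand further round the aromatic ring, and none of their atoms carries a label.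

One bond forms, C9-C1, and none breaks, so a ring closes through the ether oxygen. C2-C9 drops to a single bond, and C2 becomes a methylene radical on C9.

How close do C1 and C9 come at the transition state, and how much has the double bond changed there? The optimised structure shows C9-C1 at 2.44 Å at the transition state, with C2-C9 measuring 1.33 Å at the saddle point. For comparison, the reactant has C2-C9 of length 1.32 Å at the path's reactant end.

Now the height of the step: numbers mean gas-phase free energy (low modes treated after Grimme, 298 K, 1 atm), measured from the minimum at the start of the path. Both energies and geometries come from OrbMol v2 (a neural network potential). The climb comes out as a 1.7 kcal/mol barrier. One starting conformer lies behind the barrier.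

And what does the product look like? Its new ring has C9-C1 measuring 1.52 Å at the product end, next to C2-C9 measuring 1.48 Å at the end of the path. For the whole step, the computation returns a reaction energy of -37.1 kcal/mol, from the first minimum to the last. The potential imitates ωB97M-V in def2-TZVPD.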